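The bonds of this step change in a ring of five reacting atoms at the saddle point, and those atoms come from the two molecules drawn here: `CC[C:2](C)=[N+:1]=[N-:6].CC(=O)O[CH:3]=[CH2:5]>>CC[C@@:2]1(C)[N:1]=[N:6][CH2:5][C@@H:3]1OC(C)=O`. The step drawn here, read from left to right, is a 1,3-dipolar cycloaddition of a diazo compound to an alkene.

The diazo compound `CC[C:2](C)=[N+:1]=[N-:6]` has its reacting atoms in a chain of three: C2, N1 and N6. C2 is a carbon that bears one methyl group and one ethyl group and carries no hydrogen. As drawn, C2 is double-bonded to N1, and N1 is double-bonded to the terminal nitrogen N6. N1 bears a formal positive charge and N6 a formal negative charge, and the molecule as a whole is neutral. The alkene `[CH2:5]=[CH:3]OC(C)=O` is vinyl acetate, with its double bond between C3 and C5. C3 bears one hydrogen and the single-bonded oxygen of the acetate group, and C5 is the methylene end, with two hydrogens. The acetate group keeps all its own bonds in the drawn product, and its oxygen stays on C3.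

Two bonds form. The C2-C3 bond forms between the diazo carbon and the alkene carbon that bears the acetate group. The N6-C5 bond forms between the terminal nitrogen and the methylene end. C2-N1 drops to a single bond. C3-C5 drops to a single bond. N1 and N6 are drawn with a double bond between them on both sides of the arrow, and the right-hand side shows neither formal charge.

What is new in the product `CC[C@@:2]1(C)[N:1]=[N:6][CH2:5][C@@H:3]1OC(C)=O` is a ring closed by those two new bonds. C2 now bears its methyl group, its ethyl group, N1 and C3, and C3 bears the acetate oxygen, one hydrogen, C2 and C5. Both C2 and C3 are drawn as stereocentres.

Counted from the separated molecules; in this class two molecules meet at the saddle point; all at B3LYP-D3(BJ)/def2-SVP, geometries and harmonic frequencies too, as ideal gases at 298.15 K and 1 atm each. A Gibbs free energy of activation adds to the electronic barrier the changes in zero-point energy, thermal enthalpy and, times minus the temperature, entropy. A correction of +15.5 kcal/mol leads from 7.6 kcal/mol in electronic energy to 23.1 kcal/mol in free energy. The entropy term alone comes to +14.8 kcal/mol: at the saddle point two molecules move as one unit, and free motion has turned into vibration. 641 reactions of the class are counted: their median correction is +14.4 kcal/mol, and four of five run from +13.4 kcal/mol to +15.5 kcal/mol; here it lies at the upper end of that range. For a further reaction of the class: its electronic barrier plus 14.4 kcal/mol, margin 1.1 kcal/mol: enough in at least four of five counted reactions. Here: 7.6 kcal/mol plus 14.4 kcal/mol makes 22.0 kcal/mol, against 23.1 kcal/mol computed: 1.1 kcal/mol apart, inside the margin.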